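In `[F:9][C:4][F:1].N#Cc1cccc([C:5]#[C:6]c2ccccc2)c1>>N#Cc1cccc([C:5]2=[C:6](c3ccccc3)[C@@:4]2([F:9])[F:1])c1`, how far along its path does the saddle point lie, and does this step go with the others of its class?

The bonds to be made are C4-C5 and C4-C6, and both start from the same carbon, C4. Also changing is C5-C6, a triple bond in the alkyne that drops to a double bond in the product. No bond is drawn as breaking, so every atom of the two molecules is still present in the one product.

The step drawn here, read from left to right, is an addition of a singlet carbene to an alkyne (a cyclopropene forms).

Let us take the molecules one at a time, as they are drawn. The carbene is `[F:9][C:4][F:1]`. Its carbon, C4, carries F9 and F1 and no hydrogen, and these two fluorine atoms are the only atoms bonded to it. Both stay on C4 in the product.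

The alkyne is `N#Cc1cccc([C:5]#[C:6]c2ccccc2)c1`. C5 and C6 are the two carbons of its triple bond, neither of them carries a hydrogen, and the groups on them differ. C5 bears a benzene ring, and that ring carries a cyano group meta to the alkyne. C6 bears a phenyl ring with no substituent. The atoms of the cyano group have no labels, and none of its bonds stands among those that change.

The product is `N#Cc1cccc([C:5]2=[C:6](c3ccccc3)[C@@:4]2([F:9])[F:1])c1`. Read it atom by atom. C4 is now joined to both C5 and C6, and C5 is still joined to C6. The drawn product therefore holds a three-membered ring of carbon atoms. In that ring, C4 bears F9 and F1, while C5 and C6 are the pair joined by the double bond. C5 keeps the benzene ring with the cyano group, and C6 keeps the phenyl ring. Each new bond thus links the carbon with two fluorine atoms to a carbon that bears a benzene ring.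

Counted from the complex of the two partners, the energies are electronic, at B3LYP-D3(BJ)/def2-SVP in the gas phase; how far a bond has come is measured by the share made of its change in Wiberg bond order from end to end of the path. This step's barrier is 5.6 kcal/mol and its reaction energy -52.2 kcal/mol. At the saddle point C4-C5 measures 2.10 Å (bond order 0.32) and C4-C6 measures 2.54 Å (bond order 0.21). 25%: so far, on the mean, the two forming bonds have come at the saddle point; over 45 steps of the class, computed alike, the median is 26%, and the middle eight tenths run from 18% to 31%: this step lies inside that span. Up to a reaction energy of -66.8 kcal/mol, their median, these steps make up the more downhill half, with saddle points at a median of 26%; the other half at 24%: 2 points apart, the more downhill half the further along, but step by step the tie runs the other way (a correlation of +0.56 between reaction energy and progress): in this class the two halves do not part clearly; this step is of the less downhill half. Beside two other classes computed alike, from the most downhill on, each with its median reaction energy and the median of how far the bonds have come at its saddle points: this step's class, 45 steps: -66.8 kcal/mol, 26%; a ring closure of an alpha-diazoimine to a 1,2,3-triazole, 54 steps: -22.4 kcal/mol, 20%; a [2+2] cycloreversion of a beta-lactam to an alkene and an isocyanate, 34 steps: +13.8 kcal/mol, 66%. Eight of ten or more of the steps of this step's class keep within 8 points of its median; allow for as much on a next step of the class.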